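`COC(=O)[N:8]=[N+:3]=[N-:5].C[C:6]#[C:7]c1ncco1`

Five atoms make up the ring in which the bonds change: N8, N3 and N5 from the azide chain, C6 and C7 from the alkyne. The reaction as drawn is `COC(=O)[N:8]=[N+:3]=[N-:5].C[C:6]#[C:7]c1ncco1>>COC(=O)[n:8]1[n:3][n:5][c:7](-c2ncco2)[c:6]1C`. The step drawn here, read from left to right, is a 1,3-dipolar cycloaddition of an azide to an alkyne.

Take the partners one at a time. In the azide, N8 carries a methoxycarbonyl group, N3 stands in the middle of the chain with a formal plus charge, and N5 is the bare end with a formal minus charge. In the alkyne, C6 carries a methyl group, and C7 carries a five-membered ring holding one oxygen and one nitrogen. On the right of the arrow that ring is still there, now attached to C7 of a new five-membered ring with three nitrogens in a row.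

Two bonds form. N8-C6 joins the nitrogen bearing the carbonyl group to the carbon bearing the methyl group, and N5-C7 joins the end nitrogen to the carbon bearing the ring. Both ends of the azide chain are used: N8 and N5 each take on a carbon, while N3 takes on none. N8-N3, N3-N5 and C6-C7 stay in place as links of the new ring.

Anyone planning this step wants to know where the top of the climb sits, how high it is, and how far the bonds have come there. For everything that comes, the level is B3LYP-D3(BJ)/def2-SVP in the gas phase, the energies are given in electronic energy and a barrier is counted from the complex of the two partners, unless something else is named, and by bond order is meant the Wiberg bond order in the IAO basis.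

Where does the transition state lie? The transition state lies at 31% of the stretch of the path in which the bonds change. How high is it? The calculation gives a barrier of 24.8 kcal/mol in electronic energy above the complex of the two partners at B3LYP-D3(BJ)/def2-SVP in the gas phase. Right beside that figure stands a barrier of 27.7 kcal/mol in electronic energy above the complex of the two partners at ωB97M-V/def2-TZVP//B3LYP-D3(BJ)/def2-SVP in the gas phase.

How far apart are the atoms of the two new bonds at that spot? At 31% of the stretch of the path in which the bonds change, the electronic energy at B3LYP-D3(BJ)/def2-SVP in the gas phase is 24.8 kcal/mol above the complex of the two partners, with N8-C6 at 2.24 Å (bond order 0.24), N5-C7 at 2.20 Å (0.28). How far have the bond changes come there? Judged by how far the bond changes have come at the transition state, 21% on average (under 40% early, over 60% late), the transition state is early; the per cent of the stretch says where it lies on the way, which is another measure. The path has a single stage.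

Now look again at N8 with C6 and at N5 with C7, further along the path. At 75% of the stretch of the path in which the bonds change, the electronic energy at B3LYP-D3(BJ)/def2-SVP in the gas phase is 4.1 kcal/mol below the complex of the two partners, with N8-C6 at 1.80 Å (bond order 0.80), N5-C7 at 1.61 Å (0.95). The path goes on beyond the point at 75% of that stretch: the energy there is still 55.2 kcal/mol above the minimum at the product end of the path. The step carries a reaction energy of -59.3 kcal/mol in electronic energy between the minima at the two ends of the path at B3LYP-D3(BJ)/def2-SVP in the gas phase.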